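`O=[S:7]1(=O)[CH2:9][CH:3]=[CH:4][C@@H:2]1c1cccc(F)c1`

S7 carries two oxygens and stands between C2 and C9. C2 bears a fluorophenyl ring, with the fluorine meta to the point of attachment. C9 is a plain methylene end. C3 and C4 share the double bond of the ring, C4 next to C2 and C3 next to C9. The whole molecule, `O=[S:7]1(=O)[CH2:9][CH:3]=[CH:4][C@@H:2]1c1cccc(F)c1`, is a five-membered cyclic sulfone.

What has to change? The products are sulfur dioxide, `O=[S:7]=O`, and the open diene `[CH2:9]=[CH:3]/[CH:4]=[CH:2]\c1cccc(F)c1`. Comparing the drawings, C9-S7 and C2-S7 break. C9-C3 rises to a double bond, C4-C2 rises to a double bond, and C3-C4 drops to a single bond.

What should such a reaction look like? The forecaster pictured S7 leaving with its two oxygens as one fragment and the ring opening into the diene. It expected a single saddle and no intermediate, with one stage from end to end.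

Which of the two carbon-sulfur bonds should give way sooner? The forecaster reasoned that the benzylic C2-S7 would change before C9-S7, since the aryl ring should spread the radical character building up at C2. It thought that the plain methylene at C9 would have no such help.

How high should the barrier be? The forecaster expected a value a little below that of the parent sulfone, since the benzylic bond should be weakened.

Where should the saddle lie? The forecaster judged the reaction to be close to thermoneutral or mildly endothermic, so it expected a transition state neither very early nor very late, which it called central.

Now the path itself, walked from the reactant end. Energies are given in electronic energy at B3LYP-D3(BJ)/def2-SVP in the gas phase, unless something else is named, and a barrier is counted from the minimum at the reactant end of the path. Bond orders are Wiberg bond orders in the IAO basis and charges are IAO charges. The two bonds to S7 are what to watch in the molecule. 3% into the stretch of the path in which the bonds change, the electronic energy at B3LYP-D3(BJ)/def2-SVP in the gas phase stands at 4.2 kcal/mol above the minimum at the reactant end of the path; C9-S7 is 1.86 Å long (bond order 0.73), C2-S7 is 1.99 Å long (0.62).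

Where along this stretch is the top of the climb? The transition state lies at 52% of the stretch of the path in which the bonds change. The same two bonds to S7 are the ones to look at again in the molecule there. 52% into the stretch of the path in which the bonds change, the electronic energy at B3LYP-D3(BJ)/def2-SVP in the gas phase stands at 18.8 kcal/mol above the minimum at the reactant end of the path; C9-S7 is 2.23 Å long (bond order 0.39), C2-S7 is 2.49 Å long (0.25). On where the saddle stands, the blind forecast that the transition state would be central holds: judged by how far the bond changes have come, the transition state is central.

How high is that top? The calculation gives a barrier of 18.8 kcal/mol in electronic energy above the minimum at the reactant end of the path at B3LYP-D3(BJ)/def2-SVP in the gas phase. Beside it stands a barrier of 34.3 kcal/mol in electronic energy above the minimum at the reactant end of the path at ωB97M-V/def2-TZVP//B3LYP-D3(BJ)/def2-SVP in the gas phase. The blind forecast of 32.0 kcal/mol for the barrier in electronic energy above the minimum at the reactant end of the path at B3LYP-D3(BJ)/def2-SVP in the gas phase lies 13.2 kcal/mol over the calculated value.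

In how many stages does the path run? The blind forecast that the path would run in one stage holds: along the path the bonds change in one stage.

Do the two carbon-sulfur bonds change together or one after the other? C2-S7 reaches half of its change at 39% of the stretch of the path in which the bonds change, and C9-S7 reaches half of its change at 53% of that stretch. The blind forecast that C2-S7 would change before C9-S7 along the path has the numbers leaning its way: they put C2-S7 ahead, though not by enough on every measure for a firm call.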